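`Cc1ccc([C:4](C[C@]2(O)C(=O)[NH:3]c3ccc(Br)cc32)=[O:5])cc1.[RuH:8]<-1<-2<-3<-4<-56(<-[cH]7[cH]1[cH]5[cH]4[cH]3[cH]72)<-[NH2:6]CC[N]6S(=O)(C)=[O:7]`

I start with what stays put. The bromine-bearing oxindole, with its hydroxyl and its lactam hydrogen H3, comes through the step untouched, and Ru8 keeps its ring ligand. I write the step out: `Cc1ccc([C:4](C[C@]2(O)C(=O)[NH:3]c3ccc(Br)cc32)=[O:5])cc1.[RuH:8]<-1<-2<-3<-4<-56(<-[cH]7[cH]1[cH]5[cH]4[cH]3[cH]72)<-[NH2:6]CC[N]6S(=O)(C)=[O:7]>>Cc1ccc([C@@H:4](C[C@]2(O)C(=O)[NH:3]c3ccc(Br)cc32)[OH:5])cc1.[Ru:8]1<-2<-3<-4<-5<-6(<-[cH]7[cH]2[cH]3[cH]4[cH]6[cH]57)[NH:6]CC[N]1S(=[O:7])(=O)C`

What happens here is the reduction of a carbonyl group by a ruthenium hydride and the amine bound beside it. I look for the carbonyl and find it at C4-O5, an aryl ketone. C4 carries a methyl-substituted aromatic ring and the chain to the oxindole. In the starting complex Ru8 holds benzene and a mesylated ethylenediamine. A neural network potential named OrbMol v2 produced energies and structures. I read the moving hydrogens next. H8 sits on Ru8 as the hydride, and H6 sits on the amine nitrogen N6. In the drawing C4-H8 and O5-H6 form while Ru8-H8 and N6-H6 break. In the product form C4 carries a new hydroxyl, and the drawing gives it one configuration. Ru8 and N6 remain bonded there. H3 sits on the lactam nitrogen, and O7 is a sulfonyl oxygen on the far nitrogen of the diamine. At the start and at the end the two drawn molecules make up one complex.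

The drawing leaves me with questions. Which way round do the aromatic ring on C4 and the ring ligand of Ru8 sit? Do the hydride and the proton travel in one event? Does H3 keep its contact with O7? What does the passage cost?

I take the shape first. No bond lengths are given for the start and the end, as too few were checked. The distance H3···O7 goes from 1.9 Å through 2.2 Å at the transition state to 2.1 Å. Now I turn to the saddle point. At the saddle point C4-H8 stands at 1.27 Å, and Ru8-H8 stands at 1.88 Å in the transition structure. N6-H6 is 1.10 Å in the transition structure, while O5-H6 stands at 1.44 Å in the transition structure. At the saddle point the hydride lies nearer to carbon than to the metal but still bridges both, and the proton is on the move. O5-C4 is 1.31 Å at the saddle, and at the saddle point Ru8-N6 reads 2.10 Å. The angle Ru8-H8-C4 measures 150° at the saddle point, and at the transition state the angle N6-H6-O5 comes to 165°. The aromatic ring on C4 faces the ring ligand of Ru8, and the opposite arrangement was not computed. A stop on the way, at an ion pair in which only the hydride has moved, is not ruled out by this method, and it would mean a second saddle point.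

Last come the energies. OrbMol v2 imitates ωB97M-V/def2-TZVPD; a small network taught at this level on similar steps corrected the electronic energies. Zero-point energy is left out of the electronic energies, while a hydrogen moves in this step. Gas-phase electronic energy is meant, measured from the starting form. The path crosses a saddle point 19.6 kcal/mol above the start. The start is one located arrangement of the partners, in one conformer, which need not be the lowest. The step ends 3.6 kcal/mol above its start, and I note 16.0 kcal/mol for the reverse step.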